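Which bonds have to be made and which broken in `CC[N-:4]/[N+:8](C)=[N:9]/C.COC(=O)[CH:2]=[CH2:6]>>CC[N:4]1[N:8](C)[N:9](C)[CH2:6][C@@H:2]1C(=O)OC`?

The step drawn here, read from left to right, is a 1,3-dipolar cycloaddition of an azimine to an alkene.

Two bonds form, N9-C6 and N4-C2, each joining an atom of one molecule to an atom of the other. Between atoms already bonded on the left, N9-N8 drops to a single bond and C6-C2 drops to a single bond. No connection drawn on the left is gone on the right.

What are the two molecules on the left? The azimine `CC[N-:4]/[N+:8](C)=[N:9]/C` is an open chain of three nitrogens. Its end atom N4 bears the formal negative charge and an ethyl group; its middle atom N8 bears the formal positive charge and a methyl group; its other end, N9, bears a methyl group and is double-bonded to N8. The alkene `COC(=O)[CH:2]=[CH2:6]` is methyl acrylate: C6 is a methylene end, and C2 bears one hydrogen and the methoxycarbonyl group.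

What stands on the right? The single molecule `CC[N:4]1[N:8](C)[N:9](C)[CH2:6][C@@H:2]1C(=O)OC` has a five-membered ring, running N4, N8, N9, C6, C2 and back to N4, with three nitrogens next to one another and two carbons. The formal charges of the azimine are gone. C2 is drawn as a stereocentre.

The two levels differ in how the energy is computed, not in the structures: the geometries are those of B3LYP-D3(BJ)/def2-SVP; the energies are electronic, in the gas phase; reaction energies are differences between the separate, relaxed molecules of the two sides.

The reaction energy of this step is -30.7 kcal/mol at M06-2X/def2-TZVP, -32.1 kcal/mol at ωB97M-V/def2-TZVP: the reaction energy shifts by -1.4 kcal/mol.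

Within the class, over 232 counted steps, shifts run from -2.6 kcal/mol to -1.2 kcal/mol in eight cases of ten, with a median of -2.1 kcal/mol; this step is among those counted and lies inside that span.

With a further step of this class in hand, the estimate of the reaction energy at ωB97M-V/def2-TZVP is the value at M06-2X/def2-TZVP less 2.1 kcal/mol, allowing 0.9 kcal/mol (how far that span reaches from its median); such a margin covers the move from one level to the other and says nothing of the error left at the second.

This step by the rule: -30.7 kcal/mol less 2.1 kcal/mol comes to -32.8 kcal/mol, where ωB97M-V/def2-TZVP gives -32.1 kcal/mol; the two values lie 0.7 kcal/mol apart, inside the margin.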